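You ask: when someone quotes the barrier of this step, which number do they mean?

Let us begin with the structures: `COC[C:9](=[O:2])[CH2:6][C:4](=[O:1])[O-:7]>>COC[C:9]([O-:2])=[CH2:6].[C:4](=[O:1])=[O:7]`. C4 carries two oxygens, O1 and O7, and the negative charge is drawn on O7. C4 is bonded to the methylene carbon C6. On the other side of C6 stands C9, a ketone carbon that bears O2 and a methoxymethyl group. As drawn, from left to right, this step is a loss of carbon dioxide from a beta-keto carboxylate.

One bond breaks, C4-C6. O7-C4 rises to a double bond, and C4-O1 is drawn double on both sides. C6-C9 rises to a double bond, C9-O2 drops to a single bond, and the negative charge is drawn on O2 in the product.

Now your question can be put in parts. How high is the saddle point between these two ends? From which starting point is that height counted? What does each method give for the same structures?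

We need a convention for the count: energies are given in electronic energy at ωB97M-V/def2-TZVP//B3LYP-D3(BJ)/ma-def2-SVP (with p functions on hydrogen) in a conductor-like polarizable continuum model of water and a barrier is counted from the reactant at its lowest located minimum, unless something else is named; the geometries were optimised in that medium too. On that convention, the calculation gives this step a barrier that comes to 23.4 kcal/mol in electronic energy above the reactant at its lowest located minimum at ωB97M-V/def2-TZVP//B3LYP-D3(BJ)/ma-def2-SVP (with p functions on hydrogen) in a conductor-like polarizable continuum model of water.

Take the starting point next. The path has a minimum at its reactant end, and that minimum is a starting point of its own. Taken from there, the same saddle point carries a barrier that comes to 23.3 kcal/mol in electronic energy above the minimum at the reactant end of the path at ωB97M-V/def2-TZVP//B3LYP-D3(BJ)/ma-def2-SVP (with p functions on hydrogen) in a conductor-like polarizable continuum model of water.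

Then comes the method, with the geometries left as they are. Keeping the structures of the saddle point and of the minima on both sides as B3LYP-D3(BJ)/ma-def2-SVP (with p functions on hydrogen) gave them, the barrier in electronic energy above the reactant at its lowest located minimum in a conductor-like polarizable continuum model of water is 23.8 kcal/mol at B3LYP-D3(BJ)/ma-def2-SVP (with p functions on hydrogen), 19.8 kcal/mol at B3LYP-D3(BJ)/def2-TZVP, 23.2 kcal/mol at ωB97X-D/def2-TZVP and 23.4 kcal/mol at ωB97M-V/def2-TZVP.

Where does the step lead? The path closes with a 22.3 kcal/mol reaction energy in electronic energy between the minima at the two ends of the path at B3LYP-D3(BJ)/ma-def2-SVP (with p functions on hydrogen) in a conductor-like polarizable continuum model of water. The step has a 20.5 kcal/mol reaction energy in electronic energy between the minima at the two ends of the path at ωB97M-V/def2-TZVP//B3LYP-D3(BJ)/ma-def2-SVP (with p functions on hydrogen) in a conductor-like polarizable continuum model of water.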